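Read as drawn, `CC(=O)c1ccc([C:4]#[N+:8][S-:1])cc1.C[C:6]#[C:5]Br>>CC(=O)c1ccc(-[c:4]2[n:8][s:1][c:6](C)[c:5]2Br)cc1` carries an aryl ring on C4, a bromine atom on C5 and a methyl group on C6. As drawn, from left to right, this step is a 1,3-dipolar cycloaddition of a nitrile sulfide to an alkyne.

The nitrile sulfide is `CC(=O)c1ccc([C:4]#[N+:8][S-:1])cc1`. Its reacting chain of three atoms runs from C4 through N8 to S1, with a formal positive charge on N8 and a formal negative charge on S1. C4 and N8 are joined by a triple bond as drawn, and S1 stands at the open end of the chain. C4 is attached directly to a benzene ring, and an acetyl group stands on that ring para to the chain. The carbonyl group of the acetyl substituent takes no part in the bond changes.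

The alkyne is `C[C:6]#[C:5]Br`. Its triple bond joins C5 and C6, and each of these atoms has one substituent: bromine on C5, the methyl group on C6. Neither alkyne carbon bears hydrogen. The two ends of the alkyne differ, so two pairings with the ends of the chain can be drawn. The reaction as drawn takes one of them, pairing C4 with C5 and S1 with C6.

Two bonds form, C4-C5 and S1-C6, and no atom leaves. The product, `CC(=O)c1ccc(-[c:4]2[n:8][s:1][c:6](C)[c:5]2Br)cc1`, contains a new five-membered isothiazole ring. In it, C4 bears the aryl ring, C5 the bromine atom and C6 the methyl group, while C4-N8 and C5-C6 are now ring bonds. The formal charges on N8 and S1 are gone.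

The geometries come from B3LYP-D3(BJ)/def2-SVP; the barriers, electronic energies in the gas phase, count from the separated molecules. At B3LYP-D3(BJ)/def2-SVP this step's barrier is 9.3 kcal/mol, at ωB97M-V/def2-TZVP 12.5 kcal/mol: a move by +3.2 kcal/mol. That move has a median of +3.9 kcal/mol in its class (322 steps computed alike) and runs from +3.2 kcal/mol to +5.2 kcal/mol in eight of ten: this step lies at the lower edge of that span. In eight of ten or more of these steps the class's median, added to the barrier at B3LYP-D3(BJ)/def2-SVP, gave the barrier at ωB97M-V/def2-TZVP to within 1.3 kcal/mol: on a next step of the class computed alike allow for that much. For this step the sum is 13.2 kcal/mol and the barrier at ωB97M-V/def2-TZVP 12.5 kcal/mol: 0.7 kcal/mol apart, within the allowance; without the median added the miss is 3.2 kcal/mol; this step is itself among the 322 steps counted.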